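Take `C[N+:7](=[CH2:9])[N-:6]C(=O)C(F)(F)F.Br[C:2]#[CH:1]>>C[N:7]1[CH2:9][CH:1]=[C:2](Br)[N:6]1C(=O)C(F)(F)F`: the bonds to be made are C9-C1 and N6-C2, and the bonds to be reduced by one order are C9-N7 and C1-C2. As drawn, from left to right, this step is a 1,3-dipolar cycloaddition of an azomethine imine to an alkyne.

Start with the left-hand molecule. What do you find at N7? This nitrogen carries the formal positive charge, a methyl group, a double bond to the methylene carbon C9 and a single bond to N6. And at N6? This nitrogen carries the formal negative charge and one further substituent, a carbonyl group whose carbon bears a trifluoromethyl group. So you have a chain of three atoms, C9, N7 and N6, and the two ends of that chain are the atoms that take up new bonds.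

Now the second molecule, which is small: two carbons joined by a triple bond. C1 bears a hydrogen and C2 bears a bromine. Which end goes where? The hydrogen-bearing C1 bonds to the methylene carbon C9, and the bromine-bearing C2 bonds to N6. In the same step, C9-N7 drops to a single bond, and the triple bond C1-C2 becomes a double bond. The single bond N6-N7 stays in place.

What do you get? The product is a five-membered ring with two neighbouring nitrogens and three carbons, and its formal charges are gone. Its one carbon-carbon double bond now lies between C1, which keeps its hydrogen, and C2, which keeps its bromine and has N6 as a new neighbour. N7 keeps its methyl group, and N6 keeps its carbonyl group.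

B3LYP-D3(BJ)/def2-SVP for energies, geometries and harmonic frequencies alike, ideal gases at 298.15 K and 1 atm each; in this class two molecules meet at the saddle point, and barriers count from the separated molecules. From electronic to Gibbs free energy a barrier adds three changes: zero-point energy, thermal enthalpy, and entropy times minus the temperature. The barrier goes from 7.3 kcal/mol in electronic energy to 19.7 kcal/mol in free energy: by +12.4 kcal/mol. The entropy term alone comes to +12.3 kcal/mol: at the saddle point two molecules move as one unit, and free motion has turned into vibration. Over 54 counted reactions of the class: a median of +13.2 kcal/mol, +11.7 kcal/mol to +15.0 kcal/mol for four in five; here it lies inside that range. A margin of 1.8 kcal/mol around the electronic barrier plus 13.2 kcal/mol took in at least four in five of these reactions: keep it for a further reaction. This reaction's own sum, 20.5 kcal/mol, misses the computed 19.7 kcal/mol by 0.8 kcal/mol: inside the margin.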